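Notes to self on this step: `N#CC/C=[C:5]1/[CH2:9][C:1](=O)[O:8]1>>N#CCC=[C:5]=[CH2:9].O=[C:1]=[O:8]`. The reactant holds a four-membered lactone ring. C1 is the carbonyl carbon of that ring, bonded to O8 and to the methylene carbon C9. C5 closes the ring between O8 and C9, and it carries the exocyclic double bond, whose far carbon bears a cyanomethyl group.

The step drawn here, read from left to right, is a loss of carbon dioxide from a 4-alkylidene beta-lactone to an allene.

Two bonds break, C9-C1 and O8-C5. C1-O8 rises to a double bond in the carbon dioxide, and C9-C5 rises to a double bond in the allene.

The forecaster reasoned that a synchronous four-centre process would be forbidden, so it expected a strongly asynchronous path. The forecaster mistook O8-C5 for the weaker bond of the two, though by homolytic dissociation energy this vinylic C-O bond is the stronger. Stretching it should place negative charge on O8 beside the carbonyl on C1. Breaking C9-C1 first would put carbanionic character on the methylene carbon, and the forecaster thought that worse. O8-C5 was expected to lengthen ahead of C9-C1. The forecaster reasoned that the forbidden character and a partly zwitterionic transition state would set the barrier. It expected one continuous stage through a single saddle, with a central transition state.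

Now along the path. For the energies, unless something else is named, an energy here is an electronic energy at B3LYP-D3(BJ)/def2-SVP in the gas phase, and a barrier is counted from the minimum at the reactant end of the path. For the bonds, by bond order is meant the Wiberg bond order in the IAO basis. The bonds to watch are C9-C1 and O8-C5. 4% into the stretch of the path in which the bonds change, the electronic energy at B3LYP-D3(BJ)/def2-SVP in the gas phase stands at 9.9 kcal/mol above the minimum at the reactant end of the path; C9-C1 is 1.53 Å long (bond order 0.93), O8-C5 is 1.59 Å long (0.87).

Which of the two moves first? The blind forecast that O8-C5 would change before C9-C1 along the path holds: along the path O8-C5 changes before C9-C1. Where does each bond reach its midpoint? O8-C5 reaches half of its change at 41% of the stretch of the path in which the bonds change, and C9-C1 reaches half of its change at 61% of that stretch. As for stages, the blind forecast that the path would run in one stage holds: along the path the bonds change in one stage.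

Where does the transition state lie? The transition state comes at 58% of the stretch of the path in which the bonds change. At the transition state, C9-C1 is less advanced than O8-C5. On position, the blind forecast that the transition state would be central does not hold: the two breaking bonds have made 61% of their change in bond order at the transition state, on average: by that measure (under 40% early, over 60% late) it is late; where it lies on the way, in per cent of the stretch, is another measure.

Height of the saddle next. The calculation gives a barrier in electronic energy above the minimum at the reactant end of the path at ωB97M-V/def2-TZVP//B3LYP-D3(BJ)/def2-SVP in the gas phase that comes to 51.5 kcal/mol. Beside it stands a barrier in electronic energy above the minimum at the reactant end of the path at B3LYP-D3(BJ)/def2-SVP in the gas phase that comes to 47.6 kcal/mol. The blind forecast of 38.0 kcal/mol for the barrier in electronic energy above the minimum at the reactant end of the path at B3LYP-D3(BJ)/def2-SVP in the gas phase came out 9.6 kcal/mol too low.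

Back to C9-C1 and O8-C5. 100% into the stretch of the path in which the bonds change, the electronic energy at B3LYP-D3(BJ)/def2-SVP in the gas phase stands at 21.0 kcal/mol above the minimum at the reactant end of the path; C9-C1 is 2.25 Å long (bond order 0.08), O8-C5 is 2.39 Å long (0.02). The point at 100% of that stretch is not the path's end: its energy stands 24.1 kcal/mol above the minimum at the product end of the path. The whole step carries a -3.1 kcal/mol reaction energy in electronic energy between the minima at the two ends of the path at B3LYP-D3(BJ)/def2-SVP in the gas phase.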